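`CC(=O)[C:11]1=[CH:10][C@H:7]2[CH2:1][CH2:4][C@@H:2]1[C:3](C#N)=[C:9]2C#N`

All right, let us look at what is on the board. We have a bicyclic skeleton with two bridgeheads, C2 and C7. The acetyl group sits on C11, right next to C2. One cyano group sits on C3, also next to C2, and the other sits on C9, next to C7. C10 carries only hydrogen and stands next to C7, and C3 and C9 share a double bond, as do C10 and C11. The remaining bridge is two methylene carbons, C1 and C4. Here is the reaction as drawn: `CC(=O)[C:11]1=[CH:10][C@H:7]2[CH2:1][CH2:4][C@@H:2]1[C:3](C#N)=[C:9]2C#N>>CC(=O)[c:11]1[cH:10][cH:7][c:9](C#N)[c:3](C#N)[cH:2]1.[CH2:1]=[CH2:4]`. The step drawn here, read from left to right, is a retro-Diels-Alder loss of an alkene from a bicyclooctadiene to an arene.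

The two bonds that break are C7-C1 and C2-C4. With both gone, C1-C4 rises to a double bond and ethylene leaves, while C2, C3, C9, C7, C10 and C11 remain as a benzene ring.

From these structures the forecaster reasoned that the acetyl and cyano groups would spread the delocalised character developing at the bridgeheads. It expected that spreading to make the cleavage somewhat cheaper than in a bicyclooctadiene with no such groups. C2 has the acetyl-bearing C11 and the cyano-bearing C3 as neighbours, whereas C7 has the cyano-bearing C9 and the plain C10. The forecaster reasoned that C2 would take up the partial unpairing of electrons better than C7, but this was mistaken: the groups on C11 and C3 can spread an unpaired electron from C7, not from C2. On that premise it expected C2-C4 to change before C7-C1. The forecaster assumed that the step would run downhill, so that the transition state should not be late. It also argued that both bonds would still need stretching there, and it guessed a central transition state. The forecaster expected a single transition state and no intermediate on a path of one stage.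

Now we walk the path. Energies are given in electronic energy at B3LYP-D3(BJ)/def2-SVP in the gas phase, unless something else is named, and a barrier is counted from the minimum at the reactant end of the path. The charges are IAO charges and the bond orders are of Wiberg's kind, in the IAO basis. We stop at the bridgeheads and look at C7-C1 and C2-C4. 4% into the stretch of the path in which the bonds change, the electronic energy at B3LYP-D3(BJ)/def2-SVP in the gas phase stands at 7.7 kcal/mol above the minimum at the reactant end of the path; C7-C1 is 1.74 Å long (bond order 0.87), C2-C4 is 1.67 Å long (0.90).

Where on this stretch does the transition state lie? The transition state lies at 46% of the stretch of the path in which the bonds change.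

How high is the climb to it? The calculation gives a 36.8 kcal/mol barrier in electronic energy above the minimum at the reactant end of the path at ωB97M-V/def2-TZVP//B3LYP-D3(BJ)/def2-SVP in the gas phase. Along the path itself we meet a 30.8 kcal/mol barrier in electronic energy above the minimum at the reactant end of the path at B3LYP-D3(BJ)/def2-SVP in the gas phase. The blind forecast of 35.0 kcal/mol for the barrier in electronic energy above the minimum at the reactant end of the path at B3LYP-D3(BJ)/def2-SVP in the gas phase came out 4.2 kcal/mol too high.

And how far have the breaking bonds come at that point? The blind forecast that the transition state would be central holds: the two breaking bonds have made 53% of their change in bond order at the transition state, on average: by that measure (under 40% early, over 60% late) it is central; where it lies on the way, in per cent of the stretch, is another measure.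

Do C7-C1 and C2-C4 change together or one after the other? The blind forecast that C2-C4 would change before C7-C1 along the path has the numbers leaning against it: they put C7-C1 slightly ahead, though not by enough on every measure for a firm call.

Beyond the saddle point we look again at C7-C1 and C2-C4. 51% into the stretch of the path in which the bonds change, the electronic energy at B3LYP-D3(BJ)/def2-SVP in the gas phase stands at 30.6 kcal/mol above the minimum at the reactant end of the path; C7-C1 is 2.21 Å long (bond order 0.37), C2-C4 is 2.13 Å long (0.40). At 51% of that stretch the path is not yet at its end: the energy there lies 28.5 kcal/mol above the minimum at the product end of the path. The calculation finds a reaction energy in electronic energy between the minima at the two ends of the path at B3LYP-D3(BJ)/def2-SVP in the gas phase that comes to 2.1 kcal/mol. At this level the step runs slightly uphill between those minima, so the forecaster's assumption of a downhill step does not hold.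

How many stages does the whole path have? The blind forecast that the path would run in one stage holds: the path has a single stage.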